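At the reactant end of the path, before any bond has started to change, the molecule is `CO/[CH:3]=[CH:4]/[CH2:9][SiH3:6]`. The other end of the path holds `CO[C@H:3]([CH:4]=[CH2:9])[SiH3:6]`.

As drawn, from left to right, this step is a 1,3-silyl shift of an allylsilane.

What does the reactant carry at its reacting atoms? Its reacting carbons form a chain of three, C3, C4 and C9, with Si6 attached at one end of it. C3 and C4 are joined by the double bond, and C4 and C9 by a single bond. C3 bears a methoxy group and one hydrogen. C4 bears one hydrogen and C9 bears two. Si6 sits on C9 and carries three hydrogens, which makes it a silyl group with no other substituent. As drawn, the double bond is trans: the methoxy group and C9 stand on opposite sides of it.

Which bonds change? Si6-C3 forms. Si6-C9 breaks. C9-C4 rises to a double bond, and C4-C3 drops to a single bond. One bond therefore forms and one breaks, and the other two change their order. The silyl group changes its carbon, from C9 to C3, and the double bond changes its place, from between C3 and C4 to between C4 and C9.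

What stays as it was? The methoxy group stays on C3, with its carbon-oxygen bonds as drawn. Each of the three carbons of the chain keeps its hydrogens, and silicon keeps its three. C4 is bonded to Si6 at neither end of the path.

What does the product carry at those same atoms? C3 has gone from three neighbours to four: the methoxy oxygen, a hydrogen, the silyl group and a vinyl group made up of C4 and C9. These four are all different, so C3 is a stereocentre, and the product is drawn as one configuration at it. The methoxy group and the silyl group now share one carbon. C9 has become a terminal methylene end, bearing its two hydrogens, and C4 stands between that end and C3.

Counted from the minimum at the reactant end of the path, the energies are electronic, at B3LYP-D3(BJ)/def2-SVP in the gas phase; how far a bond has come is measured by the share made of its change in Wiberg bond order from end to end of the path. 57.5 kcal/mol up to the saddle point, +12.9 kcal/mol from end to end of the path. The saddle point in numbers: Si6-C3 2.29 Å (bond order 0.28) and Si6-C9 2.36 Å (bond order 0.23).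

At the saddle point the two forming and breaking bonds have come 54% of their way on the mean; its class, 45 steps computed alike, has a median of 52%, with eight of ten from 50% to 54%: this step lies at the upper edge of that span, within a point of its end. Of these steps the half with a reaction energy of +4.2 kcal/mol or under has its saddle points at a median of 51%, the other half at 53%: in this class the bonds have come less far at the saddle points of the less uphill steps; this step is of the more uphill half. Three classes computed alike, in the order of their median reaction energies, each with that median and with the median of how far the bonds have come at its saddle points: an addition of a singlet carbene to an alkyne (a cyclopropene forms), 83 steps: -66.5 kcal/mol, 25%; a Wolff rearrangement, 96 steps: -23.2 kcal/mol, 40%; this step's class, 45 steps: +4.2 kcal/mol, 52%.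

Of every 100 steps of this step's class 0 have the bond in Si6-C3's place further along at the saddle point, 100 the one in Si6-C9's place, and in 0 the two are level or no call can be made; in this step Si6-C9 is the further along. A next step of this step's class has 2 points to allow for around the class's median: eight of ten or more of its steps keep within that; less far the less uphill that next step is. At the more reliable ωB97M-V/def2-TZVP the median reaction energy for the Wolff rearrangement would be about -33 kcal/mol in place of -23.2 kcal/mol.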